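`CC/[CH:9]=[N+:8](/C)[O-:6].COC(=O)[CH:2]=[CH2:7]`

The ring of five reacting atoms at the transition state runs C9, N8, O6, C7, C2, in this step: `CC/[CH:9]=[N+:8](/C)[O-:6].COC(=O)[CH:2]=[CH2:7]>>CC[C@H:9]1[N:8](C)[O:6][CH2:7][C@H:2]1C(=O)OC`. On the left, C9 carries the ethyl group and is double-bonded to N8. N8 carries the methyl group and O6, with the formal plus charge on N8 and the formal minus on O6. In the alkene, C2 carries the ester group and C7 is the methylene end. Reading across to the product, C9-C2 is a new bond and O6-C7 is a new bond. C9-N8 drops to a single bond, and so does C2-C7. The step drawn here, read from left to right, is a 1,3-dipolar cycloaddition of a nitrone to an alkene. The saddle point in these notes is exo, with the ester carbonyl group s-trans to the reacting C2-C7 double bond. It and the minima on both sides were optimised at B3LYP-D3(BJ)/def2-SVP in gas phase, and every other level here is a single point on those structures.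

How high is the barrier? What reaction energy goes with it? And how far do the two numbers differ from level to level? Here the level is B3LYP-D3(BJ)/def2-SVP in the gas phase, energies are told in electronic energy and a barrier is measured from the separated molecules, save where something else is named.

The starting value is a barrier of 5.1 kcal/mol at B3LYP-D3(BJ)/def2-SVP in the gas phase, in electronic energy, above the separated molecules. Across the whole step the calculation gives a reaction energy of -27.5 kcal/mol at B3LYP-D3(BJ)/def2-SVP in the gas phase, in electronic energy, between the separate, relaxed molecules of the two sides.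

Now the single points, one functional after another and, inside each series, one basis set after another. The opening entry of the first series is a barrier of 5.6 kcal/mol at M06-2X/6-31G(d)//B3LYP-D3(BJ)/def2-SVP in the gas phase, in electronic energy, above the separated molecules. The step itself comes out with a reaction energy of -37.3 kcal/mol at M06-2X/6-31G(d)//B3LYP-D3(BJ)/def2-SVP in the gas phase, in electronic energy, between the separate, relaxed molecules of the two sides. For the shift, going from B3LYP-D3(BJ)/def2-SVP to M06-2X/6-31G(d)//B3LYP-D3(BJ)/def2-SVP, in electronic energy in the gas phase, moves the barrier, counted from the separated molecules, by 0.5 kcal/mol: the two values count as about the same.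

Second entry of this series: the climb stands at a barrier of 8.5 kcal/mol at M06-2X/6-311+G(d,p)//B3LYP-D3(BJ)/def2-SVP in the gas phase, in electronic energy, above the separated molecules. Next to it goes a reaction energy of -31.5 kcal/mol at M06-2X/6-311+G(d,p)//B3LYP-D3(BJ)/def2-SVP in the gas phase, in electronic energy, between the separate, relaxed molecules of the two sides. Noting the shift again, going from B3LYP-D3(BJ)/def2-SVP to M06-2X/6-311+G(d,p)//B3LYP-D3(BJ)/def2-SVP, in electronic energy in the gas phase, raises the barrier, counted from the separated molecules, by 3.4 kcal/mol.

The third entry has a barrier of 10.4 kcal/mol at M06-2X/def2-TZVP//B3LYP-D3(BJ)/def2-SVP in the gas phase, in electronic energy, above the separated molecules. For the step as a whole there is a reaction energy of -29.5 kcal/mol at M06-2X/def2-TZVP//B3LYP-D3(BJ)/def2-SVP in the gas phase, in electronic energy, between the separate, relaxed molecules of the two sides. On the shift, going from B3LYP-D3(BJ)/def2-SVP to M06-2X/def2-TZVP//B3LYP-D3(BJ)/def2-SVP, in electronic energy in the gas phase, raises the barrier, counted from the separated molecules, by 5.3 kcal/mol.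

The final series has two levels. Its opening entry is a barrier of 7.4 kcal/mol at ωB97X-D/def2-SVP//B3LYP-D3(BJ)/def2-SVP in the gas phase, in electronic energy, above the separated molecules. Beside that stands a reaction energy of -34.4 kcal/mol at ωB97X-D/def2-SVP//B3LYP-D3(BJ)/def2-SVP in the gas phase, in electronic energy, between the separate, relaxed molecules of the two sides. Here, going from B3LYP-D3(BJ)/def2-SVP to ωB97X-D/def2-SVP//B3LYP-D3(BJ)/def2-SVP, in electronic energy in the gas phase, raises the barrier, counted from the separated molecules, by 2.3 kcal/mol.

The closing entry is a barrier of 10.8 kcal/mol at ωB97X-D/6-311+G(d,p)//B3LYP-D3(BJ)/def2-SVP in the gas phase, in electronic energy, above the separated molecules. The step carries a reaction energy of -28.7 kcal/mol at ωB97X-D/6-311+G(d,p)//B3LYP-D3(BJ)/def2-SVP in the gas phase, in electronic energy, between the separate, relaxed molecules of the two sides. The shift for this entry: going from B3LYP-D3(BJ)/def2-SVP to ωB97X-D/6-311+G(d,p)//B3LYP-D3(BJ)/def2-SVP, in electronic energy in the gas phase, raises the barrier, counted from the separated molecules, by 5.7 kcal/mol.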